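What first catches the eye on seeing the structures is the five-membered ring on the left of the reaction: `O=[c:2]1[o:8][n:3][c:4](-[c:5]2ccc(-c3cccnc3)nc2)[o:7]1>>O=[C:2]=[O:8].c1cncc(-c2cc[c:5]([N:3]=[C:4]=[O:7])cn2)c1`. The step drawn here, read from left to right, is a loss of carbon dioxide from a dioxazolone to an isocyanate (the Lossen type). The ring as drawn runs from C2 through O8, N3, C4 and O7 and back to C2. C2 carries the carbonyl oxygen outside the ring, and N3 is doubly bonded to C4. C4 carries a pyridyl ring through C5, and that ring bears a second pyridyl ring. The left side holds one molecule and the right side two: carbon dioxide and the isocyanate, whose nitrogen N3 now sits on C5. C5-N3 forms, while C5-C4, N3-O8 and C2-O7 break. C4-O7 rises to a double bond in the isocyanate group, and O8-C2 rises to a double bond in carbon dioxide. Nothing in the two pyridyl rings is drawn as changing except the atom that C5 is joined to.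

The forecaster reasoned that N3-O8 should be the weakest bond of the ring. It expected that bond to be the most stretched at the transition state. The forecaster pictured electron density being withdrawn from N3 as that bond lengthened. The aryl group on C4 should then slide across to the nitrogen. The forecaster assumed that this migration would lag the cleavage of N3-O8. It expected C5-C4 to stretch less than N3-O8 at the transition state. The ring nitrogens were thought to make the migrating group somewhat electron-poor. That should raise the barrier a little. The forecaster judged that an aryl group should still migrate well because its ipso carbon could bridge C4 and N3. The forecaster concluded that bond breaking would be advanced and migration only partly along. It expected a central transition state. The barrier should be of the height typical for fragmentations of this ring.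

Now the optimised structures. The ring of the reactant has N3-O8 measuring 1.40 Å at the reactant end of the path. The optimised transition state has N3-O8 measuring 1.92 Å at the transition state. The forecast of 1.95 Å for N3-O8 came out 0.03 Å too long, which counts as a hit. On the bond between C4 and the pyridyl ring, the path begins with C5-C4 measuring 1.45 Å at the reactant end of the path. Next along the path comes C5-C4 measuring 1.52 Å at the transition state. The forecast of 1.72 Å for C5-C4 came out 0.20 Å too long. The remaining ring bond to be broken starts with C2-O7 measuring 1.38 Å at the reactant end of the path and reaches C2-O7 measuring 2.14 Å at the transition state. The guess that N3-O8 would be the most stretched bond did not hold, as C2-O7 is stretched further at the transition state. The new bond to nitrogen has C5-N3 measuring 2.15 Å and ends with C5-N3 measuring 1.38 Å at the product end of the path.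

The next question concerns the electrons. By bond order is meant the Wiberg bond order in the IAO basis, by charge the IAO charge, at B3LYP-D3(BJ)/def2-SVP. Around C5 the optimised structure shows a bond order of 0.16 for C5-N3 at the transition state. The bond order of C5-C4 at the transition state, 0.86, is larger than that of N3-O8, 0.35. The bond order of N3-O8 at the transition state, 0.35, is larger than that of C2-O7, 0.19. The two bonds headed for double bonds carry a bond order of 1.50 for C4-O7 at the transition state and a bond order of 1.67 for O8-C2.

How far has each bond come at the transition state? C5-N3 has covered 14% of the way to its product bond order, and C5-C4 has covered 20% of the way to its product bond order. On the ring-opening side, N3-O8 has covered 65% of the way to its product bond order, and C2-O7 has covered 81% of the way to its product bond order. On average the four forming and breaking bonds stand at 45% of their change in bond order. The blind forecast that the transition state would be central holds: the transition state is central. In the calculation, the path runs in one stage.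

What of the charges on the ring atoms? For the ring oxygen bound to C4, the pair is a charge of -0.30 e on O7 at the reactant end of the path and a charge of -0.47 e on O7 at the transition state. The other ring oxygen shows a charge of -0.21 e on O8 at the reactant end of the path and a charge of -0.30 e on O8 at the transition state. C4 has a charge of 0.31 e on C4 at the reactant end of the path and a charge of 0.38 e on C4 at the transition state. At the carbonyl carbon the values are a charge of 0.64 e on C2 at the reactant end of the path and a charge of 0.68 e on C2 at the transition state.

The energies remain. Barriers are counted from the minimum at the reactant end of the path; unless something else is named they are given in electronic energy, in the gas phase, at ωB97M-V/def2-TZVP//B3LYP-D3(BJ)/def2-SVP. The overall step carries a reaction energy in electronic energy between the minima at the two ends of the path at ωB97M-V/def2-TZVP//B3LYP-D3(BJ)/def2-SVP in the gas phase that comes to -41.3 kcal/mol. How high is the climb? In the calculation it comes out as a 44.5 kcal/mol barrier in electronic energy above the minimum at the reactant end of the path at ωB97M-V/def2-TZVP//B3LYP-D3(BJ)/def2-SVP in the gas phase. The blind forecast of 31.0 kcal/mol for the barrier in electronic energy above the minimum at the reactant end of the path at ωB97M-V/def2-TZVP//B3LYP-D3(BJ)/def2-SVP in the gas phase came out 13.5 kcal/mol too low.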